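`O=[N+]([O-])c1ccc([C:9]2=[CH:3][C@H:7]3[O:4][C:5](=O)[C@:8]2(F)[CH:1]=[CH:6]3)cc1>>O=[C:5]=[O:4].O=[N+]([O-])c1ccc(-[c:9]2[c:8](F)[cH:1][cH:6][cH:7][cH:3]2)cc1`

`O=[C:5]1[O:4][C@@H:7]2[CH:6]=[CH:1][C@@:8]1(F)[CH:9]=[CH:3]2>>O=[C:5]=[O:4].F[c:8]1[cH:1][cH:6][cH:7][cH:3][cH:9]1`

The pair shown is made of two reactions of a single class: each time, from left to right as drawn, a retro-Diels-Alder loss of carbon dioxide from the bicyclic adduct of a 2-pyrone and an alkyne.

Common to the 4-nitrophenyl member and the hydrogen member is the frame of the left-hand side: one bicyclic molecule whose bridgehead atoms C7 and C8 are linked by three two-atom bridges, namely C9 and C3, C1 and C6, and the ring ester unit of C5 and O4, with fluorine on C8. On the right-hand side of each reaction stand two molecules: carbon dioxide, which holds C5 and O4, and a benzene ring built from C9, C8, C1, C6, C7 and C3. In both reactions C8-C5 and C7-O4 break, and no new link between atoms forms. O4-C5 rises to a double bond in the carbon dioxide. C8-C1, C8-C9, C6-C7 and C7-C3, drawn single on the left-hand side, and C1-C6 and C9-C3, drawn double there, are all ring bonds of the benzene on the right-hand side. The one group changed is the substituent on C9: a hydrogen atom in the hydrogen member, a 4-nitrophenyl group in the 4-nitrophenyl member. On the left-hand side C9 is a doubly bonded carbon of its bridge, attached directly to C8, and the group therefore stands next to C8, one end of the breaking C8-C5 bond. On the right-hand side the group stands on the ring carbon C9, beside C8, which carries the fluorine.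

Either member's reaction energy is a difference between the separate, relaxed molecules of the two sides: right-hand side less left-hand side; lower means further towards the negative; at 1.0 kcal/mol or less apart, two reaction energies are too close to call; structures are not part of the comparison: reactants and products are those optimised at B3LYP-D3(BJ)/def2-SVP for both levels; what is compared throughout is the electronic reaction energy in the gas phase. For the reaction energy at M06-2X/def2-TZVP the calculation returns -50.2 kcal/mol for the 4-nitrophenyl member and -51.2 kcal/mol for the hydrogen member; with a difference of 1.0 kcal/mol no lower member is named. At ωB97M-V/def2-TZVP the reaction energy of the 4-nitrophenyl member is -47.5 kcal/mol and that of the hydrogen member -48.9 kcal/mol, so that the hydrogen member lies 1.4 kcal/mol lower. On paper, the hydrogen member's reaction forwards and the 4-nitrophenyl member's backwards add up to an exchange, whose energy is the hydrogen member's reaction energy less the 4-nitrophenyl member's. From M06-2X/def2-TZVP to ωB97M-V/def2-TZVP, +2.7 kcal/mol is the shift of the 4-nitrophenyl member's reaction energy and +2.3 kcal/mol that of the hydrogen member's; the difference reads -1.0 kcal/mol at M06-2X/def2-TZVP and -1.4 kcal/mol at ωB97M-V/def2-TZVP and so changes by 0.4 kcal/mol. For this class the count runs over 326 pairs, which draw on 245 reactions: by size, reaction energies shift by 2.7 kcal/mol in the median and differences change by 0.2 kcal/mol; eight in ten differences change by no more than 0.3 kcal/mol; of 242 pairs with a lower member at M06-2X/def2-TZVP, that member is still the lower at ωB97M-V/def2-TZVP in 228, the other one in none, and the call is too close in 14; this pair is one of the pairs counted for the class. If a further pair from the class is to be judged, take the difference as it stands at M06-2X/def2-TZVP and use that value at ωB97M-V/def2-TZVP: eight pairs out of ten stay within 0.3 kcal/mol; the lower member stays the lower in 228 of 242 pairs that can be ranked; one reaction energy alone shifts by 2.7 kcal/mol in the median, at least double the 0.2 kcal/mol of a difference; the accuracy of either level is not what these counts test. Held against that rule, this pair's difference changes by 0.4 kcal/mol, outside the rule's 0.3 kcal/mol; the call is too close at M06-2X/def2-TZVP; at ωB97M-V/def2-TZVP the lower reaction energy belongs to the hydrogen member.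

How often such an estimate holds was counted on some computed cases of the class; for further cases it may hold less often.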